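`N#Cc1cccc([CH2:4][CH2:8][O:7][CH:1]=[O:5])c1`

A: Start with the drawing. The benzene ring carries a cyano group and a two-carbon chain. C4 is attached to the ring and holds H4. C8 is its neighbour and holds O7 of the ester group, and C1 of that group carries O5 as its carbonyl oxygen. The step as drawn is `N#Cc1cccc([CH2:4][CH2:8][O:7][CH:1]=[O:5])c1>>N#Cc1cccc([CH:4]=[CH2:8])c1.[O:7]=[CH:1][OH:5]`.

B: What kind of step is that?

A: As drawn, from left to right, this step is an ester pyrolysis (syn elimination of an acid from a carboxylic or carbonic ester).

B: Then read the bonds off the structures.

A: O5-H4 forms, and C4-H4 and C8-O7 break. C4-C8 rises to a double bond, O7-C1 rises to a double bond, and C1-O5 drops to a single bond. At the transition state, H4, C4, C8, O7, C1 and O5 form a ring of six atoms.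

B: How high is that saddle point? And when someone says "the barrier", which energy is meant, and from which starting point is it counted?

A: We need a convention for that. Unless something else is named, an energy here is an electronic energy at ωB97M-V/def2-TZVP on geometries from B3LYP-D3(BJ)/def2-SVP in the gas phase, and a barrier is counted from the reactant at its lowest located minimum. On that footing, the calculation finds a barrier in electronic energy above the reactant at its lowest located minimum at ωB97M-V/def2-TZVP//B3LYP-D3(BJ)/def2-SVP in the gas phase that comes to 50.1 kcal/mol.

B: What about the minimum that the path itself reaches at its reactant end? What number does that starting point give?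

A: The same saddle point has a barrier in electronic energy above the minimum at the reactant end of the path at ωB97M-V/def2-TZVP//B3LYP-D3(BJ)/def2-SVP in the gas phase that comes to 48.7 kcal/mol.

B: Now the level of theory. What do other levels give on the same structures?

A: Keeping the structures of the saddle point and of the minima on both sides as B3LYP-D3(BJ)/def2-SVP gave them, the barrier in electronic energy above the reactant at its lowest located minimum in the gas phase is 45.5 kcal/mol at B3LYP-D3(BJ)/def2-SVP, 48.6 kcal/mol at B3LYP-D3(BJ)/6-31G(d), 50.3 kcal/mol at ωB97X-D/def2-SVP and 50.1 kcal/mol at ωB97M-V/def2-TZVP.

B: Take the shifts one at a time. What is the first?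

A: Set against B3LYP-D3(BJ)/def2-SVP, B3LYP-D3(BJ)/6-31G(d)//B3LYP-D3(BJ)/def2-SVP raises the barrier, counted from the reactant at its lowest located minimum, by 3.1 kcal/mol, both in electronic energy in the gas phase.

B: And the next one?

A: Set against B3LYP-D3(BJ)/def2-SVP, ωB97X-D/def2-SVP//B3LYP-D3(BJ)/def2-SVP raises the barrier, counted from the reactant at its lowest located minimum, by 4.8 kcal/mol, both in electronic energy in the gas phase.

B: Where does the step lead?

A: The path has an 8.3 kcal/mol reaction energy in electronic energy between the minima at the two ends of the path at B3LYP-D3(BJ)/def2-SVP in the gas phase. The step shows an 8.9 kcal/mol reaction energy in electronic energy between the minima at the two ends of the path at ωB97M-V/def2-TZVP//B3LYP-D3(BJ)/def2-SVP in the gas phase.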